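`CC[N:7]=[N+:9]=[N-:1].c1coc(C[C:3]#[CH:8])n1>>CC[n:7]1[n:9][n:1][cH:8][c:3]1Cc1ncco1`

`CC[N:7]=[N+:9]=[N-:1].CC(=O)OCC[C:3]#[CH:8]>>CC[n:7]1[n:9][n:1][cH:8][c:3]1CCOC(C)=O`

The two reactions drawn here belong to one class: read from left to right, each is a 1,3-dipolar cycloaddition of an azide to an alkyne.

Both members start from the same azide, ethyl azide: an ethyl group sits on N7 of the linear chain N7, N9, N1, with a formal positive charge on N9 and a formal negative charge on N1. Both alkynes are terminal: C8 carries a hydrogen, C3 carries a methylene group, and a triple bond joins C3 to C8. In the oxazol-2-yl member and the acetoxymethyl member alike, two bonds form, N7-C3 and N1-C8. The drawing shows no bond breaking: the three nitrogens stay linked in their chain, and C3 stays bonded to C8. The one group that is changed sits on the methylene carbon attached to C3, one atom removed from the reacting carbon. In the oxazol-2-yl member, that group is an oxazole ring, five-membered with one oxygen and one nitrogen, attached through the carbon between those two heteroatoms. In the acetoxymethyl member, it is a second methylene carrying the oxygen of an acetate ester. Each product is a triazole, a five-membered ring of three nitrogens and two carbons. The ring runs N7, N9, N1, C8, C3 and closes back onto N7. The ethyl group stays on N7, C8 keeps its hydrogen, and the side chain stays on C3.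

Which barrier is the lower is said only for gaps over 1.0 kcal/mol; the zero of both barriers is the separated molecules; the barriers are told in electronic energy, in the gas phase; the energies at both levels rest on the geometries optimised at B3LYP-D3(BJ)/def2-SVP.

At B3LYP-D3(BJ)/def2-SVP the calculation gives 10.2 kcal/mol for the oxazol-2-yl member and 12.0 kcal/mol for the acetoxymethyl member; the gap is 1.8 kcal/mol, and the lower barrier is the oxazol-2-yl member's.

At B3LYP-D3(BJ)/def2-TZVP the barrier is 15.1 kcal/mol for the oxazol-2-yl member and 17.1 kcal/mol for the acetoxymethyl member; between the two lies a gap of 2.0 kcal/mol, the oxazol-2-yl member being the lower.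

From B3LYP-D3(BJ)/def2-SVP to B3LYP-D3(BJ)/def2-TZVP the oxazol-2-yl member's barrier moves by +4.9 kcal/mol and the acetoxymethyl member's by +5.1 kcal/mol; the acetoxymethyl member's barrier less the oxazol-2-yl member's makes a gap of +1.8 kcal/mol before the change and of +2.0 kcal/mol after, a move of 0.2 kcal/mol.

Among 420 counted pairs that 327 reactions of the class form, 3.9 kcal/mol is the median size of a barrier's move and 0.3 kcal/mol that of a gap's; eight of ten gaps move by 0.7 kcal/mol or less; the order that is called at B3LYP-D3(BJ)/def2-SVP, in 226 pairs, stands at B3LYP-D3(BJ)/def2-TZVP in 183, is turned round in 1 and is too close to call in 42; this pair is one of those counted.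

If a further pair of this class is in question, the gap at B3LYP-D3(BJ)/def2-SVP stands for the gap at B3LYP-D3(BJ)/def2-TZVP, give or take 0.7 kcal/mol in eight cases of ten; a barrier by itself moves by 3.9 kcal/mol in the median, at least twice as far as a gap (0.3 kcal/mol); these numbers are on the change of level alone, not on how true either level is.

This pair's gap moves by 0.2 kcal/mol, within the 0.7 kcal/mol that eight of ten keep; and the order stands: the lower barrier is the oxazol-2-yl member's at B3LYP-D3(BJ)/def2-SVP and at B3LYP-D3(BJ)/def2-TZVP.

How often such an estimate holds was counted on some computed cases of the class; for further cases it may hold less often.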